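Look at the reactant before anything else: `C[N:7](/[C:2](N)=[N:5]/O)[CH2:1]N`. What sits on the reacting atoms? N7 carries a methyl group, the carbon C2 and the methylene carbon C1, and C1 in turn bears an amino group. C2 holds an amino group of its own and is drawn with a double bond to N5, which carries a hydroxyl group.

Which bonds must change? The list is one and the same for both channels. C1-N5 forms. C1-N7 breaks. N7-C2 rises to a double bond, and C2-N5 drops to a single bond. The four atoms C1, N7, C2 and N5 make up a ring of four at the transition state. What, then, is the fork? You can see it only in the products, which are drawn as the two arrangements about the new double bond between N7 and C2. Channel 2 gives `C/N=C(\N)N(O)CN`, and channel 1 gives `C/N=C(/N)N(O)CN`.

What would you say from the drawings alone? A forecaster who saw only the structures reasoned that the electronic demands of the two transition states should be alike. It pictured the methyl group of channel 1 on the side of N5, where it would press against the small ring, the aminomethyl group and the hydroxyl group. For channel 2 it pictured the methyl group on the side of the amino group on C2, where it should find room. The forecaster expected that channel 2 would have the lower barrier, and it guessed that a gap would separate the two.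

Now you need energies, and a convention for them: unless something else is named, an energy here is an electronic energy at B3LYP-D3/TZVP in the gas phase, and a barrier is counted from the reactant as the data set optimised it on its own. The energies are the RGD1 data set's own, at B3LYP-D3/TZVP; the set assigned each saddle point to its reaction with a trained classifier and reports no path followed from any of them at a DFT level; bond orders and charges are ours, at B3LYP-D3(BJ)/def2-SVP on the data set's geometries.

How do the two barriers stand against each other? On the two barriers: the blind forecast that channel 2 would have the lower barrier holds: the barrier in electronic energy at B3LYP-D3/TZVP in the gas phase (above the reactant as the data set optimised it on its own) on channel 1, 53.7 kcal/mol, is higher than that on channel 2, 52.5 kcal/mol. The calculation gives the gap directly: the barrier in electronic energy at B3LYP-D3/TZVP in the gas phase (above the reactant as the data set optimised it on its own) of channel 2 lies 1.2 kcal/mol below that of channel 1. On the choice between the two: channel 2 is favoured over channel 1, of the channels that the data set holds from this reactant. On the size of the gap: the blind forecast of 3.0 kcal/mol for the gap by which channel 2 would lie below the other, both barriers taken in electronic energy at B3LYP-D3/TZVP in the gas phase (above the reactant as the data set optimised it on its own), came out 1.8 kcal/mol too large, which counts as a hit.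

Do the two product sides differ in energy? The calculation finds that the reaction energy in electronic energy at B3LYP-D3/TZVP in the gas phase (between the molecules of the two sides, each as the data set optimised it on its own) on channel 1, 3.8 kcal/mol, and that on channel 2, 3.8 kcal/mol, are about the same.

What sets the saddle points apart? For that you need bond orders, and the bond orders are of Wiberg's kind, in the IAO basis, at B3LYP-D3(BJ)/def2-SVP on the data set's geometries. On the forming and the breaking bond, C1-N7 is further along than C1-N5 at the transition state of channel 2, and at the transition state of channel 1, C1-N5 is less advanced than C1-N7. On where each saddle point stands between its two sides: the transition state is central in both channels. Set side by side, the two channels are about the same in the mean share of their change in bond order that the two forming and breaking bonds have made, the share of its change in bond order that C1-N5 has made, the share of its change in bond order that C1-N7 has made and the synchronicity, all at the transition state.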